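Groups at the reacting atoms, read off the drawing `C[N+:5](=[CH2:3])[CH2-:6].C[C:4]#[C:1]c1ccc(Cl)cc1>>C[N:5]1[CH2:3][C:4](C)=[C:1](c2ccc(Cl)cc2)[CH2:6]1`: C4 carries a methyl group, C1 carries a chlorophenyl ring, and these two carbons share the triple bond. On the other molecule, C3 and C6 are both methylene ends, one on either side of N5, and N5 bears a methyl group of its own. C3 is double-bonded to N5, with the positive formal charge on N5 and the negative one on C6. As drawn, from left to right, this step is a 1,3-dipolar cycloaddition of an azomethine ylide to an alkyne. Partner A is `[CH2:3]=[N+:5]([CH2-:6])C`, which bears C3, N5 and C6, and partner B is `C[C:4]#[C:1]c1ccc(Cl)cc1`, which bears C1 and C4.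

Count the changes before any numbers. Two bonds form, C3-C4 and C6-C1, and they close a five-membered ring. C3-N5 drops to a single bond, and the triple bond between C4 and C1 ends up double in the product.

Now what one would look for from the structures alone. The aryl ring on C1 should lengthen the forming bond to that carbon. The forecaster reasoned that C4 would be the more electron-rich alkyne carbon. It expected C3-C4 to be shorter and further along than C6-C1. Both forming bonds should still be stretched at the transition state, with C6-C1 the longer of the two. The forecaster pictured a rapid addition and estimated its barrier from that picture.

Next, the saddle point. The optimised structure has a single imaginary frequency of 247i cm-1 and lengths of 2.43 Å for C3-C4 and 2.61 Å for C6-C1 at the transition state. The forecast of 2.25 Å for C3-C4 is 0.18 Å shorter than the calculated value. The forecast of 2.40 Å for C6-C1 is 0.21 Å shorter than the calculated value.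

How far has each bond come there? Charges are IAO charges and bond orders are Wiberg bond orders in the IAO basis, at B3LYP-D3(BJ)/def2-SVP. C3-C4 has made 22% of its change in bond order at the transition state, and C6-C1 has made 15% of its change in bond order. The blind forecast that C3-C4 would be further along than C6-C1 at the transition state has the numbers leaning in its favour: they put C3-C4 ahead, though not by enough on every measure for a firm call. On average the two forming bonds stand at 18% of their change in bond order at the transition state, and the transition state is early. Along the path the bonds change in one stage. And the bonds whose computed order goes down? They include N5-C6, which is drawn single on both sides but has partial double-bond character in the delocalised ylide. At the saddle point the calculation has a bond order of 1.32 for C3-N5 at the transition state, a bond order of 1.39 for N5-C6 and a bond order of 2.52 for C4-C1.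

Which partner gives electrons? Partner A has given up 0.17 e of charge at the transition state, and partner B has taken up 0.17 e of charge at the transition state. On the orbital side, the gap from the HOMO of partner A to the LUMO of partner B at B3LYP-D3(BJ)/def2-SVP, 3.1 eV, is smaller than the gap from the HOMO of partner B to the LUMO of partner A at B3LYP-D3(BJ)/def2-SVP, 6.2 eV.

How high is the climb? For the energies, unless the sentence names something else, read every energy as enthalpy at ωB97M-V/def2-TZVP on geometries from B3LYP-D3(BJ)/def2-SVP in the gas phase and every barrier as measured from the separated molecules. The calculation gives a 2.2 kcal/mol barrier at ωB97M-V/def2-TZVP//B3LYP-D3(BJ)/def2-SVP in the gas phase, in enthalpy, above the separated molecules. The blind forecast of 9.0 kcal/mol for the barrier in enthalpy above the separated molecules at ωB97M-V/def2-TZVP//B3LYP-D3(BJ)/def2-SVP in the gas phase lies 6.8 kcal/mol over the calculated value. What does a solvent continuum do to this barrier? At B3LYP-D3(BJ)/def2-SVP, in electronic energy, a conductor-like polarizable continuum model of acetonitrile in place of the gas phase raises the barrier, counted from the separated molecules, by 1.4 kcal/mol. And where does the step end? The balance between the two sides comes to a -81.2 kcal/mol reaction energy at ωB97M-V/def2-TZVP//B3LYP-D3(BJ)/def2-SVP in the gas phase, in enthalpy, between the separate, relaxed molecules of the two sides.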